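What has to happen to the bonds in `CC(=O)[C:4]#[C:6][CH2:5][O:3][CH:2]=[CH2:9]>>CC(=O)[C:4]([CH2:9][CH:2]=[O:3])=[C:6]=[CH2:5]`, and what margin should I keep on a further step of this kind?

The bond to make is C9-C4, and the bond to break is O3-C5. As drawn, from left to right, this step is a propargyl Claisen-type [3,3]-sigmatropic rearrangement to an allene. The reactant is an ether. On one side, O3 carries a vinyl group, in which C2 is bonded to O3 and doubly bonded to the methylene end C9. On the other side, O3 carries the methylene carbon C5. C5 is bonded to the alkyne carbon C6, and C6 is triply bonded to C4, which bears an acetyl group. The product has no ether oxygen. It is an allene that carries a ketone and an aldehyde: the methylene end C5 is doubly bonded to C6, and C6 is doubly bonded to C4. C4 bears the acetyl group and the methylene carbon C9. C9-C2 is a single bond, and C2-O3 is the double bond of the aldehyde.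

Both levels are run on one set of geometries, from B3LYP-D3(BJ)/def2-SVP; by reaction energy is meant the difference between the reactant and the product, each at its lowest located minimum; the comparison is of electronic energies in the gas phase. This step's reaction energy is -24.3 kcal/mol at M06-2X/def2-TZVP and -27.1 kcal/mol at ωB97M-V/def2-TZVP; that is a shift of -2.8 kcal/mol. Over 197 counted steps of this class, the median shift is -3.1 kcal/mol and eight of ten fall between -3.8 kcal/mol and -2.7 kcal/mol; this step is among those counted and lies inside that span. For a further step of this class, take 3.1 kcal/mol off the value at M06-2X/def2-TZVP, and the result estimates its reaction energy at ωB97M-V/def2-TZVP, give or take 0.7 kcal/mol, as far as that span reaches from the median; such a margin covers the move from one level to the other and says nothing of the error left at the second. Applied to this step, the rule turns -24.3 kcal/mol into -27.4 kcal/mol (less 3.1 kcal/mol), against -27.1 kcal/mol at ωB97M-V/def2-TZVP; the difference, 0.3 kcal/mol, is inside the margin.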